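Student: When methanethiolate meets propargyl bromide, what happens to the two bonds at the methylene carbon along the way, and how high is the hill?

Let us begin at the reactant end, where every bond is still as drawn. One partner is `C[S-:2]`, a methyl group on a sulfur atom, S2, that carries the negative formal charge. The other is `C#C[CH2:3][Br:5]`: a terminal alkyne joined to a methylene carbon, C3, which in turn holds the bromine atom Br5. The products are `C#C[CH2:3][S:2]C` and `[Br-:5]`. Comparing the two sides shows what must happen. S2-C3 forms, and C3-Br5 breaks. The alkyne and the methyl group are drawn the same on either side, and the formal charge that starts on S2 ends on Br5.

That leaves several things open. Where on the path does the transition state lie? Does the change of the two bonds come in one stage or in several? How high is the barrier?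

To follow the bonds we need an agreed measure, and here the bond orders are of Wiberg's kind, in the IAO basis and the charges are IAO charges. We also need a convention for the energies: barriers are counted from the complex of the two partners; the geometries were optimised in that medium too; unless something else is named they are given in electronic energy, in a conductor-like polarizable continuum model of acetonitrile, at B3LYP-D3(BJ)/ma-def2-SVP (with p functions on hydrogen).

Now walk the path from the reactant end. Close to the start of the stretch, look at how distant S2 stands from C3 and at what the bond to bromine is like: at 3% of the stretch of the path in which the bonds change the electronic energy at B3LYP-D3(BJ)/ma-def2-SVP (with p functions on hydrogen) in a conductor-like polarizable continuum model of acetonitrile is 0.6 kcal/mol above the complex of the two partners, with S2-C3 at 3.24 Å (bond order 0.06), C3-Br5 at 2.04 Å (0.87).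

The next thing to find is the top of the hill. In the calculation, the transition state lies at 36% of the stretch of the path in which the bonds change. As for the character of that saddle point, judged by how far the bond changes have come, the transition state is early.

Go on past the top and look at the same two distances and bond orders again, now on the product side of the saddle point: at 52% of the stretch of the path in which the bonds change the electronic energy at B3LYP-D3(BJ)/ma-def2-SVP (with p functions on hydrogen) in a conductor-like polarizable continuum model of acetonitrile is 0.3 kcal/mol above the complex of the two partners, with S2-C3 at 2.67 Å (bond order 0.42), C3-Br5 at 2.51 Å (0.35).

You can pin down each bond separately by asking where its own change reaches the midpoint. For the new bond to sulfur, S2-C3 is half changed at 57% of the stretch of the path in which the bonds change. For the bond to bromine, C3-Br5 is half changed at 44% of that stretch.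

What about the shape of the whole event? The computed path says that along the path the bonds change in one stage.

That leaves your question about the height of the hill. The path itself, on the surface where the geometries were optimised, has a 2.5 kcal/mol barrier in electronic energy above the complex of the two partners at B3LYP-D3(BJ)/ma-def2-SVP (with p functions on hydrogen) in a conductor-like polarizable continuum model of acetonitrile. Taking the same geometries and evaluating the energy again with a second method yields an 8.4 kcal/mol barrier in electronic energy above the complex of the two partners at ωB97M-V/def2-TZVP//B3LYP-D3(BJ)/ma-def2-SVP (with p functions on hydrogen) in a conductor-like polarizable continuum model of acetonitrile.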